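`CC[C:5](=[O:1])[SiH3:6]`

The bonds to be made and broken lie at Si6 in the reaction `CC[C:5](=[O:1])[SiH3:6]>>CC[C:5][O:1][SiH3:6]`: Si6-O1 forms and Si6-C5 breaks. The molecule on the left has a carbonyl group, C5 double-bonded to O1, and C5 carries two further groups: an ethyl group and a silyl group whose silicon, Si6, bears three hydrogens. The molecule on the right has the same atoms connected in a new order: Si6 stands on O1, O1 stands on C5, and C5 carries the ethyl group as its one other neighbour. The step drawn here, read from left to right, is a 1,2-shift of silicon from carbon to oxygen in an acylsilane.

Read atom by atom, the step runs as follows. Si6-O1 forms, Si6-C5 breaks, and C5-O1 drops to a single bond, all in the same step. C5 and O1 stay joined at both ends of the step. The silicon moves between two atoms that are neighbours on both sides of the arrow.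

At Si6 the three hydrogens stay in place. Si6 has four bonds on each side: three to hydrogen and one to a heavy atom, which is C5 on the left and O1 on the right. O1 is a terminal atom on the left, with C5 as its sole neighbour through a double bond; on the right it bridges C5 and Si6 with two single bonds. C5 is where the drawn valence changes: it has four bonds on the left, counting the double bond as two, and two on the right, one to the ethyl group and one to O1. The product as drawn is a carbene: C5 is the carbene carbon, and the silyl group stands on O1 next to it.

The ethyl group is attached to C5 on both sides through its methylene carbon, and none of its bonds is among those that change. It is the one carbon substituent at the reacting atoms, and C5 bears no hydrogen on either side. Neither structure carries a formal charge as drawn, and neither contains a ring. Every atom outside C5, O1 and Si6 keeps its neighbours from left to right.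

The path was followed from the saddle point down to both ends. How far have Si6-O1 and Si6-C5 come at that point, and where does this step stand among steps of its class?

Energies are electronic, at B3LYP-D3(BJ)/def2-SVP in the gas phase, counted from the minimum at the reactant end of the path; how far a bond has come means the share made of its change in Wiberg bond order between the path's two ends. 37.0 kcal/mol up to the saddle point, +35.0 kcal/mol from end to end of the path. The saddle point has Si6-O1 at 1.81 Å (bond order 0.48) and Si6-C5 at 2.09 Å (bond order 0.44). 62%: so far, on the mean, the two forming and breaking bonds have come at the saddle point; over 50 steps of the class, computed alike, the median is 56%, and the middle eight tenths run from 50% to 62%: this step lies at the upper edge of that span, within a point of its end. These steps split at their median reaction energy, +32.5 kcal/mol: the less uphill half has its saddle points at a median of 51%, the other half at 58%: in this class the bonds have come less far at the saddle points of the less uphill steps; this step is of the more uphill half. Three classes, computed alike and ordered by their median reaction energies, each with that median and, behind it, the median of how far the bonds have come at its saddle points: 32 steps of the kind a 1,3-dipolar cycloaddition of a nitrile ylide to a nitrile: -57.0 kcal/mol, 23%; 75 steps of the kind a transfer of two hydrogens from formic acid to an imine, drawn as one step: -19.4 kcal/mol, 50%; this step's own class, 50 steps: +32.5 kcal/mol, 56%. On a next step of this step's class allow for 6 points to either side of the class's median: eight of ten or more of its steps lie within that; less far the less uphill that next step is. On the same geometries the more reliable ωB97M-V/def2-TZVP gives this step a barrier of 29.7 kcal/mol and a reaction energy of +28.2 kcal/mol. At ωB97M-V/def2-TZVP the median reaction energy for this step's class would be about +26 kcal/mol in place of +32.5 kcal/mol.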